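`CCOC(=O)/[C:2]([CH3:7])=[CH:4]/[C:6](C)=[N:8]/C`

In the reactant, C2 bears the ethyl ester group and the methyl group C7, which carries H7. C2 is doubly bonded to C4, a carbon with one hydrogen, and C4 is joined to C6. C6 carries a methyl group of its own and the imine double bond to N8, and N8 also bears a methyl group. The reaction as drawn is `CCOC(=O)/[C:2]([CH3:7])=[CH:4]/[C:6](C)=[N:8]/C>>CCOC(=O)[C:2](=[CH2:7])/[CH:4]=[C:6](/C)[NH:8]C`. The step drawn here, read from left to right, is a [1,5] sigmatropic shift of hydrogen from a methyl group, cis to the imine carbon and facing the lone pair of nitrogen, to the nitrogen of a 1-azadiene, giving a dienamine. In the drawing, H7-N8 forms and H7-C7 breaks. C7-C2 and C4-C6 each rise to a double bond, while C2-C4 and C6-N8 each drop to a single bond. The product keeps the ester group on C2, C7 becomes a methylene end, and N8 carries the former H7 and its methyl group.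

From these structures one would expect a single pericyclic transition state and no intermediate. The forecaster expected the lengthening of H7-C7 and the formation of H7-N8 to run concurrently. The two bond events should show no meaningful separation, and they should change together along the path in one stage. The forecaster reasoned that a step near thermoneutral should place the transition state roughly midway, with H7 shared between C7 and N8. The forecaster thought that a nitrogen terminus and a conjugating ester should lower the barrier of such a shift only modestly.

What follows is electronic energy at B3LYP-D3(BJ)/def2-SVP in the gas phase, with each barrier counted from the minimum at the reactant end of the path, wherever nothing else is named. The bond orders are of Wiberg's kind, in the IAO basis and the charges are IAO charges. For H7-C7 and H7-N8, at 5% of the stretch of the path in which the bonds change, the electronic energy at B3LYP-D3(BJ)/def2-SVP in the gas phase is 9.0 kcal/mol above the minimum at the reactant end of the path, with H7-N8 at 1.92 Å (bond order 0.06), H7-C7 at 1.10 Å (0.88). Where does the transition state lie? The transition state comes at 45% of the stretch of the path in which the bonds change. The climb to the transition state comes out as a barrier of 27.9 kcal/mol in electronic energy above the minimum at the reactant end of the path at ωB97M-V/def2-TZVP//B3LYP-D3(BJ)/def2-SVP in the gas phase. On the path itself the climb amounts to a barrier of 23.5 kcal/mol in electronic energy above the minimum at the reactant end of the path at B3LYP-D3(BJ)/def2-SVP in the gas phase. The blind forecast of 33.0 kcal/mol for the barrier in electronic energy above the minimum at the reactant end of the path at B3LYP-D3(BJ)/def2-SVP in the gas phase turned out 9.5 kcal/mol too high. The blind forecast that the transition state would be central holds: at the transition state the two forming and breaking bonds stand, on average, at 51% of their change in bond order; under 40% counts as early and over 60% as late, so it is central; the per cent of the stretch measures something else, the place on the way.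

Do H7-C7 and H7-N8 change together or one after the other? H7-N8 has made half of its change by 45% of the stretch of the path in which the bonds change, and H7-C7 has made half of its change by 44% of that stretch. H7-C7 and H7-N8 are about equally far along at the transition state. The blind forecast that the two bonds would change together along the path is left without a verdict here. As for the shape of the path, the forecast that the path would run in one stage holds: along the path the bonds change in one stage.

Turning to H7-N8 and H7-C7 once more, at 48% of the stretch of the path in which the bonds change, the electronic energy at B3LYP-D3(BJ)/def2-SVP in the gas phase is 23.1 kcal/mol above the minimum at the reactant end of the path, with H7-N8 at 1.27 Å (bond order 0.50), H7-C7 at 1.43 Å (0.39). At 48% of that stretch the path is not yet at its end: the energy there lies 22.0 kcal/mol above the minimum at the product end of the path. The step as a whole carries a reaction energy of 1.1 kcal/mol in electronic energy between the minima at the two ends of the path at B3LYP-D3(BJ)/def2-SVP in the gas phase.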